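Six atoms make up the ring in which the bonds change, and the reaction as drawn labels them: `CC[C:5](=[CH2:6])[CH2:2][B-:4](F)(F)[N+:3](C)=[CH2:8]>>CC[C:5]([CH2:6][CH2:8][N:3](C)[B:4](F)F)=[CH2:2]`. Read around the ring, they run C6, C5, C2, B4, N3, C8. C6-C8 forms and C2-B4 breaks. C5-C2 rises to a double bond, C6-C5 drops to a single bond, and N3-C8 drops to a single bond. As drawn, from left to right, this step is a transfer of the allyl group from boron to the imine carbon within the adduct of an allylborane with an imine, over a ring of six, giving an aminoborane. The ring at the saddle point is a chair.

What has to be known before anyone quotes the barrier of this step? Which kind of energy is meant, from which zero is it counted, and at which level? Unless the sentence names something else, read every energy as electronic energy at ωB97M-V/def2-TZVP on geometries from B3LYP-D3(BJ)/def2-SVP in the gas phase and every barrier as measured from the reactant at its lowest located minimum. On that footing the step has a barrier of 6.5 kcal/mol above the reactant at its lowest located minimum, in electronic energy at ωB97M-V/def2-TZVP//B3LYP-D3(BJ)/def2-SVP in the gas phase.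

What happens once the vibrations of the zero point enter? The calculation then places the saddle point at a barrier of 6.8 kcal/mol above the reactant at its lowest located minimum, in electronic energy with zero-point energy at ωB97M-V/def2-TZVP//B3LYP-D3(BJ)/def2-SVP in the gas phase. At the level of the geometries, a second comparison is available: at B3LYP-D3(BJ)/def2-SVP in the gas phase, electronic energy with zero-point energy in place of electronic energy moves the barrier, counted from the reactant at its lowest located minimum, by 0.3 kcal/mol: the two values count as about the same.

And the enthalpy? Here the step shows a barrier of 6.1 kcal/mol above the reactant at its lowest located minimum, in enthalpy at ωB97M-V/def2-TZVP//B3LYP-D3(BJ)/def2-SVP in the gas phase. Again the level of the geometries offers a check: at B3LYP-D3(BJ)/def2-SVP in the gas phase, enthalpy in place of electronic energy moves the barrier, counted from the reactant at its lowest located minimum, by 0.4 kcal/mol: the two values count as about the same.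

The free energy of activation is the difference in Gibbs free energy between the saddle point and the reactant. For this step the harmonic treatment yields a barrier of 7.8 kcal/mol above the reactant at its lowest located minimum, in free energy (harmonic, 1 atm) at ωB97M-V/def2-TZVP//B3LYP-D3(BJ)/def2-SVP in the gas phase. At B3LYP-D3(BJ)/def2-SVP in the gas phase, free energy (harmonic, 1 atm) in place of electronic energy raises the barrier, counted from the reactant at its lowest located minimum, by 1.3 kcal/mol.

What does the treatment of the low modes do? The computed value becomes a barrier of 7.5 kcal/mol above the reactant at its lowest located minimum, in free energy (low modes after Grimme, 1 atm) at ωB97M-V/def2-TZVP//B3LYP-D3(BJ)/def2-SVP in the gas phase.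

And the standard state? The harmonic treatment now yields a barrier of 7.8 kcal/mol above the reactant at its lowest located minimum, in free energy (harmonic, 1 M) at ωB97M-V/def2-TZVP//B3LYP-D3(BJ)/def2-SVP in the gas phase. At B3LYP-D3(BJ)/def2-SVP in the gas phase, free energy (harmonic, 1 M) in place of electronic energy raises the barrier, counted from the reactant at its lowest located minimum, by 1.3 kcal/mol. With the low modes treated after Grimme, the step has a barrier of 7.5 kcal/mol above the reactant at its lowest located minimum, in free energy (low modes after Grimme, 1 M) at ωB97M-V/def2-TZVP//B3LYP-D3(BJ)/def2-SVP in the gas phase.

One question remains about the method: what do other levels make of the same geometries? The barrier in electronic energy above the reactant at its lowest located minimum in the gas phase, always with the saddle point and the minima on both sides as optimised at B3LYP-D3(BJ)/def2-SVP, comes to 3.7 kcal/mol at B3LYP-D3(BJ)/def2-SVP, 4.3 kcal/mol at B3LYP/6-31G(d), 5.9 kcal/mol at M06-2X/def2-TZVP, 5.0 kcal/mol at ωB97X-D/def2-SVP and 6.5 kcal/mol at ωB97M-V/def2-TZVP.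

What does each level change against the level of the geometries? Going from B3LYP-D3(BJ)/def2-SVP to B3LYP/6-31G(d)//B3LYP-D3(BJ)/def2-SVP, in electronic energy in the gas phase, moves the barrier, counted from the reactant at its lowest located minimum, by 0.6 kcal/mol: the two values count as about the same. Going from B3LYP-D3(BJ)/def2-SVP to ωB97X-D/def2-SVP//B3LYP-D3(BJ)/def2-SVP, in electronic energy in the gas phase, raises the barrier, counted from the reactant at its lowest located minimum, by 1.3 kcal/mol. Going from B3LYP-D3(BJ)/def2-SVP to M06-2X/def2-TZVP//B3LYP-D3(BJ)/def2-SVP, in electronic energy in the gas phase, raises the barrier, counted from the reactant at its lowest located minimum, by 2.2 kcal/mol.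

Where does the step lead? It ends at the aminoborane `C=C(CC)CCN(C)B(F)F`. The path has a reaction energy of -23.4 kcal/mol between the minima at the two ends of the path, in electronic energy at B3LYP-D3(BJ)/def2-SVP in the gas phase. The path has a reaction energy of -24.7 kcal/mol between the minima at the two ends of the path, in electronic energy at ωB97M-V/def2-TZVP//B3LYP-D3(BJ)/def2-SVP in the gas phase.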